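`[H]/[N:1]=[CH:6]/C.N[C:9](O)=[O:2]`

I start from the drawings. One molecule is an imine: N1 carries a hydrogen, C6 carries a hydrogen and a methyl group. The other is a carbonyl compound: C9 carries an amino group and a hydroxyl group, and O2 is the carbonyl oxygen. To fix the names, partner A is `[H]/[N:1]=[CH:6]/C`, which bears N1 and C6, and partner B is `N[C:9](=[O:2])O`, which bears O2 and C9.

What has to happen? The product is a ring of four atoms: C6, N1, O2 and C9. So C6-C9 forms and N1-O2 forms. The double bond C6-N1 drops to a single bond. The double bond C9-O2 drops to a single bond. No atom leaves, no hydrogen moves.

Now the blind view, before any number. The forecaster reasoned that two pi bonds adding face to face in a four-centre way have no easy path, so both molecules would have to be twisted and stretched. It reasoned that the neutral molecules have no polar route open to them. The forecaster thought the amino and hydroxyl groups feed electrons into the carbonyl group, so C9 should be a weaker electrophile. The forecaster argued that N1 and O2 both carry lone pairs, so their approach should be repulsive until that bond is almost made. The carbon-carbon contact should therefore be further developed at the saddle point than the nitrogen-oxygen contact. The weak nitrogen-oxygen bond and the small ring of the product should add to the cost.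

I move to the saddle point, where the reacting atoms form a ring of four atoms. How long are the new bonds there? The optimised structure has 1.85 Å for C6-C9 and 1.96 Å for N1-O2 at the transition state. For the carbon-carbon distance, the forecast of 1.98 Å for C6-C9 came out 0.13 Å too long, which counts as a hit. The forecast of 2.10 Å for N1-O2 came out 0.14 Å too long, which counts as a hit.

How far has each bond come? A convention is needed: the bond orders are of Wiberg's kind, in the IAO basis and the charges are IAO charges, at B3LYP-D3(BJ)/def2-SVP. In the calculation, the bond order of C6-C9 at the transition state, 0.51, and that of N1-O2, 0.48, are about the same. On the question of which bond is further, the blind forecast that C6-C9 would be further along than N1-O2 at the transition state stays open: the calculation does not settle it. Where along the path does this point lie? By the bond orders, this is a central transition state.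

Only the height is left. I fix the convention once: the level is ωB97M-V/def2-TZVP//B3LYP-D3(BJ)/def2-SVP in the gas phase and the energies are given in electronic energy, unless something else is named; a barrier is counted from the separated molecules. Across the methods, the barrier in electronic energy above the separated molecules in the gas phase, always with the saddle point and the minima on both sides as optimised at B3LYP-D3(BJ)/def2-SVP, comes to 90.2 kcal/mol at B3LYP-D3(BJ)/def2-SVP, 98.5 kcal/mol at M06-2X/def2-TZVP and 95.6 kcal/mol at ωB97M-V/def2-TZVP. Regarding that height, the blind forecast of 47.0 kcal/mol for the barrier in electronic energy above the separated molecules at ωB97M-V/def2-TZVP//B3LYP-D3(BJ)/def2-SVP in the gas phase came out 48.6 kcal/mol too low.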